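Question: for the reaction `CC[C:3](=[O:6])/[CH:1]=[C:9](/C)[O:7][C:8](=O)c1ccc(F)cc1>>CC/[C:3]([O:6][C:8](=O)c1ccc(F)cc1)=[CH:1]/[C:9](C)=[O:7]`, which bonds change between which atoms, how high is the barrier, and what margin belongs on a further reaction of the class?

The carbonyl carbon C3 carries an ethyl group and is joined to O6 by a double bond. Next to it stands C1, which carries one hydrogen and is joined to C9 by a double bond. C9 carries a methyl group and O7. The second bond of O7 goes to C8, the carbonyl carbon of an ester group, and C8 also bears its own carbonyl oxygen, which has no label, and a para-fluorophenyl group. The reactant `CCC(=O)/C=C(/C)OC(=O)c1ccc(F)cc1` therefore has a ketone group at one end of a three-carbon chain and an ester oxygen at the other. The two ends differ, ethyl on one and methyl on the other, so reactant and product are two different isomers.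

As drawn, from left to right, this step is a 1,5-shift of an acyl group between the two oxygens of an enol ester of a 1,3-dicarbonyl compound.

The acyl group here is the para-fluorobenzoyl group, attached through C8. Two bonds to C8 change: O6-C8 forms and O7-C8 breaks. C8 keeps its carbonyl oxygen and its aryl group throughout. Four further bonds change their order along the chain of O6, C3, C1, C9 and O7. O6-C3 drops to a single bond, and C3-C1 rises to a double bond. C1-C9 drops to a single bond, and C9-O7 rises to a double bond. The ethyl group, the methyl group and the hydrogen on C1 stay on their carbons.

In the product `CC/[C:3](=[CH:1]/[C:9](C)=[O:7])[O:6][C:8](=O)c1ccc(F)cc1`, O6 links C3 to C8, which makes C3 the enol ester carbon, and C9 is a ketone carbon with O7 as its carbonyl oxygen.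

In this class one molecule passes through the saddle point; level, geometries and harmonic frequencies: B3LYP-D3(BJ)/def2-SVP; an ideal gas, 298.15 K, 1 atm; barriers count from the reactant at its lowest located minimum. A Gibbs free energy of activation adds to the electronic barrier the changes in zero-point energy, thermal enthalpy and, times minus the temperature, entropy. In electronic energy 15.5 kcal/mol, in free energy 15.9 kcal/mol: this reaction's correction comes to +0.4 kcal/mol. By itself the entropy term is +1.5 kcal/mol: on one molecule's way to the saddle point, translation and nearly all rotation stay as they were. 213 reactions counted for the class: a median correction of +0.7 kcal/mol, four in five between -0.2 kcal/mol and +1.6 kcal/mol; here it lies inside that range. What to try on a further reaction of the class: add 0.7 kcal/mol, allow a margin of 0.9 kcal/mol; at least four cases in five stayed inside that. 15.5 kcal/mol plus 0.7 kcal/mol makes 16.2 kcal/mol; computed: 15.9 kcal/mol; the gap, 0.3 kcal/mol, lies inside the margin.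

How often such an estimate holds was counted on some computed cases of the class; for further cases it may hold less often.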